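The bonds to make and break can be read from `CC[C@H:3]([C:2]#[CH:5])[O:6][S:9]C>>CC[CH:3]=[C:2]=[CH:5][S@@:9](C)=[O:6]`: C5-S9 forms and C3-O6 breaks. The step drawn here, read from left to right, is a [2,3]-sigmatropic rearrangement of a propargylic sulfenate to an allenyl sulfoxide. In the reactant, C3 is a stereocentre carrying an ethyl group, a hydrogen, O6 and the alkyne carbon C2. The alkyne runs from C2 to C5 and ends in a hydrogen on C5. O6 links C3 to S9, and S9 carries a methyl group. At the saddle point the reacting atoms form a ring of five atoms. New in the product is the allene along C3, C2 and C5: C2-C3 rises to a double bond, and C5-C2, triple in the reactant, is double here. C5 now bears S9 and its hydrogen. O6-S9 rises to a double bond, and S9, bonded to C5, O6 and the methyl group, is now the stereocentre. Both barriers are electronic energies in the gas phase, counted from the reactant at its lowest located minimum, on geometries from B3LYP-D3(BJ)/def2-SVP. This step's barrier is 20.4 kcal/mol at B3LYP-D3(BJ)/def2-SVP and 22.8 kcal/mol at ωB97M-V/def2-TZVP: it moves by +2.4 kcal/mol. In its class 138 steps are computed alike, median move +1.5 kcal/mol; eight of ten moves range from -0.5 kcal/mol to +4.0 kcal/mol: this step lies inside that span. Here the allowance outweighs the class's median move, +1.5 kcal/mol; for a next step computed alike, put the ωB97M-V/def2-TZVP barrier at the B3LYP-D3(BJ)/def2-SVP barrier plus the class's median, allowance 2.5 kcal/mol: in the class itself that held for eight of ten or more of the steps. By themselves this step's two barriers differ by 2.4 kcal/mol; the sum with the median, 21.9 kcal/mol, is 0.9 kcal/mol off, within the allowance. This step does not belong to the 138 steps counted.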